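`FC(F)(F)[C:2]1=[C:1](C(F)(F)F)[C@@:7]2(C3OCCO3)O[C@@H:3]1[CH:6]=[CH:4]2>>FC(F)(F)[c:2]1[c:1](C(F)(F)F)[c:7](C2OCCO2)o[cH:3]1.[CH:4]#[CH:6]`

`Fc1cccc([C@:7]23O[C@H:3]([CH:6]=[CH:4]2)[C:2](C(F)(F)F)=[C:1]3C(F)(F)F)c1>>Fc1cccc(-[c:7]2o[cH:3][c:2](C(F)(F)F)[c:1]2C(F)(F)F)c1.[CH:4]#[CH:6]`

The two reactions shown share their class: either one, taken from left to right as drawn, is a retro-Diels-Alder loss of an alkyne from a 7-oxanorbornadiene to a furan.

The single change between the two structures is the group on C7: the 1,3-dioxolan-2-yl member carries a 1,3-dioxolan-2-yl group there, the 3-fluorophenyl member a 3-fluorophenyl group. Each left-hand side is one molecule, a bicycle whose bridgeheads C7 and C3 are joined by an oxygen bridge and by two carbon bridges. One carbon bridge is C1 and C2, with a trifluoromethyl group on each and a double bond between them; the other is C4 and C6, with a double bond of its own. Each right-hand side is two molecules, a furan and the alkyne.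

The bond changes are the same in both members. C7-C4 and C3-C6 break, and that frees C4 and C6 as the alkyne. C6-C4, a double bond on the left, is a triple bond on the right. C7-C1 and C2-C3, single bonds on the left, gain double-bond character in the furan, and C1-C2 drops to a single bond there. No bond appears between atoms that were unbonded on the left.

The changed group sits directly on C7, an atom whose bonds change, on both sides. On the left C7 is a bridgehead bonded to the oxygen, C1, C4 and the group; on the right it is a furan ring carbon bonded to the oxygen, C1 and the group. In the 1,3-dioxolan-2-yl member the atom bound to C7 is the ring carbon between the two oxygens of the group. In the 3-fluorophenyl member it is a benzene ring carbon, with the fluorine meta to that link.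

Structures are not part of the comparison: reactants and products are those optimised at B3LYP-D3(BJ)/def2-SVP for both levels; reaction energies are ranked with their signs, the more negative being the lower, and not ranked at 1.0 kcal/mol or less apart; right-hand side less left-hand side, taken between the separate, relaxed molecules of the two sides: that is either member's reaction energy; only the level changes; the reaction energies stay electronic and in the gas phase.

At B3LYP-D3(BJ)/def2-SVP, 16.2 kcal/mol is computed as the reaction energy of the 1,3-dioxolan-2-yl member, 12.1 kcal/mol as that of the 3-fluorophenyl member, so that the 3-fluorophenyl member lies 4.1 kcal/mol lower.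

The 1,3-dioxolan-2-yl member has a reaction energy of 17.6 kcal/mol at ωB97M-V/def2-TZVP, the 3-fluorophenyl member one of 14.6 kcal/mol; the difference comes to 3.0 kcal/mol, and the lower value belongs to the 3-fluorophenyl member.

On paper, the 3-fluorophenyl member's reaction forwards and the 1,3-dioxolan-2-yl member's backwards add up to an exchange, whose energy is the 3-fluorophenyl member's reaction energy less the 1,3-dioxolan-2-yl member's.

The shifts from B3LYP-D3(BJ)/def2-SVP to ωB97M-V/def2-TZVP are +1.4 kcal/mol (the 1,3-dioxolan-2-yl member) and +2.5 kcal/mol (the 3-fluorophenyl member); that takes the difference from -4.1 kcal/mol to -3.0 kcal/mol: a change of 1.1 kcal/mol.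

From 157 reactions of this class 202 pairs were formed and counted: 0.4 kcal/mol is the median size of a difference's change, 1.8 kcal/mol that of a reaction energy's shift; in eight pairs out of ten the change is 1.2 kcal/mol or less; for the 108 pairs that can be ranked at B3LYP-D3(BJ)/def2-SVP, the ranking at ωB97M-V/def2-TZVP is the same in 98, reversed in none and too close to call in 10; this pair was itself counted for the class.

Given a further pair from this class, take the difference at ωB97M-V/def2-TZVP to be its value at B3LYP-D3(BJ)/def2-SVP: within 1.2 kcal/mol of that value eight times out of ten; the ranking is kept in 98 of 108 ranked pairs; for a single reaction energy the median shift is 1.8 kcal/mol: at least twice a difference's 0.4 kcal/mol; the 1.2 kcal/mol reflects how the differences scatter, not how accurate either level is.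

Carried over unchanged, this pair's difference would be off by 1.1 kcal/mol, within the 1.2 kcal/mol allowed; the 3-fluorophenyl member stays the lower member, at B3LYP-D3(BJ)/def2-SVP and at ωB97M-V/def2-TZVP.

How often such an estimate holds was counted on some computed cases of the class; for further cases it may hold less often.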